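`COc1cccc(CC[S@@H+:4][SiH2-:5])c1>>COc1cccc(CC[S:4][SiH3:5])c1`

`CC(C)CCC[S@H+:4][SiH2-:5]>>CC(C)CCC[S:4][SiH3:5]`

One class holds both reactions shown: taken from left to right as drawn, either one is a shift of a hydrogen from sulfur to silicon in the Lewis adduct of a silylene with a single thiol molecule, the second half of the insertion into the S-H bond, computed in the gas phase.

The single change between the two structures is the group at the end of the carbon chain: the 3-methoxyphenyl member carries a benzene ring bearing a methoxy group, with one ring carbon between the carbons that hold the chain and the methoxy group, and the isobutyl member carries a branched, saturated group of four carbons. On the left-hand side of each reaction stands the adduct, in which S4 bears a positive formal charge and Si5 a negative one; S4 carries H4, and Si5 carries two hydrogens. On the right-hand side stands a neutral molecule in which S4 carries no hydrogen and Si5 carries three. In both members the right-hand side has the Si5-H4 bond, which the left-hand side lacks, and the S4-H4 bond is gone. On both sides of each reaction the changed group sits removed from the atoms whose bonds change: two methylene carbons stand between it and S4, and Si5 lies beyond S4.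

For both members the reaction energy is taken between the reactant and the product, each at its lowest located minimum, right-hand side less left-hand side; what is compared throughout is the electronic reaction energy at B3LYP-D3(BJ)/def2-SVP; the structures of reactants and products were optimised once, in the gas phase, and both media use them; reaction energies are ranked with their signs, the more negative being the lower, and not ranked at 1.0 kcal/mol or less apart. For the reaction energy in the gas phase the calculation returns -43.9 kcal/mol for the 3-methoxyphenyl member and -43.3 kcal/mol for the isobutyl member; with a difference of 0.6 kcal/mol no lower member is named. The reaction energies in a conductor-like polarizable continuum model of acetonitrile are -39.6 kcal/mol (the 3-methoxyphenyl member) and -38.5 kcal/mol (the isobutyl member); the 3-methoxyphenyl member's reaction energy is the lower of the two, by 1.1 kcal/mol. The isobutyl member's reaction energy less the 3-methoxyphenyl member's equals the energy of an exchange on paper, in which the isobutyl member's reaction runs forwards and the 3-methoxyphenyl member's backwards. On going from the gas phase to the conductor-like model of acetonitrile the reaction energy of the 3-methoxyphenyl member shifts by +4.3 kcal/mol, the one of the isobutyl member by +4.8 kcal/mol: the difference goes from +0.6 kcal/mol to +1.1 kcal/mol, a change of 0.5 kcal/mol. For this class the count runs over 123 pairs, which draw on 117 reactions: by size, reaction energies shift by 4.3 kcal/mol in the median and differences change by 0.5 kcal/mol; eight in ten differences change by no more than 0.9 kcal/mol; ranking is possible in the gas phase for 60 pairs: in the conductor-like model of acetonitrile the ranking comes out the same in 38, opposite in none, too close to call in 22; the pairs counted for the class include this pair. Given a further pair from this class, no correction is applied: the difference in the gas phase is taken over in the conductor-like model of acetonitrile, and eight times out of ten that misses by 0.9 kcal/mol or less; the ranking is kept in 38 of 60 ranked pairs; single reaction energies are shifted at least twice as much, 4.3 kcal/mol against 0.5 kcal/mol in the median; the 0.9 kcal/mol reflects how the differences scatter, not how accurate the continuum model is. Carried over unchanged, this pair's difference would be off by 0.5 kcal/mol, within the 0.9 kcal/mol allowed; in the gas phase no lower member can be named, while in the conductor-like model of acetonitrile the 3-methoxyphenyl member lies lower.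

How often such an estimate holds was counted on some computed cases of the class; for further cases it may hold less often.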